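Take this step, `C[C:2](=O)/[C:1](O)=[C:9](/C)[NH2:8]>>C[C:2](=O)[NH2:8].C[C:9]#[C:1]O`, and begin with the groups that sit on its reacting atoms. C1 carries a hydroxyl group, C9 carries a methyl group and the amino group N8, and C2 is a carbonyl carbon with a methyl group of its own. A carbon-nitrogen bond forms, a carbon-carbon bond breaks, a carbon-nitrogen bond breaks and a carbon-carbon double bond becomes a triple bond: this pattern the step shares with the other members of its class, steps that start from one molecule, all from a public data set, all recomputed alike. The class takes in which changing bonds share an atom and leaves out all else in a structure; in size the members go up to 10 non-hydrogen atoms.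

Now, what is the molecule you start from? It is an open chain of five carbons, with C2 bonded to C1 and a double bond joining C1 to C9. Which bonds must change? N8 has to leave C9 and end up on C2: C2-N8 forms, C9-N8 breaks and C1-C2 breaks, and the one molecule comes apart into two. Where do these bonds meet? At the saddle point, C1, C2, N8 and C9 form a ring of four atoms. What is new in the products? One is acetamide, in which C2 now bears the amino group beside its oxygen and its methyl group. The other is an alkyne, with a triple bond between C1 and C9, the hydroxyl group on C1 and the methyl group on C9.

On geometries from B3LYP-D3(BJ)/def2-SVP throughout: electronic energies in the gas phase, with barriers from the minimum at the reactant end of the path. -2.4 kcal/mol: by so much this step's barrier moves from M06-2X/def2-TZVP, 85.5 kcal/mol, to ωB97M-V/def2-TZVP, 83.1 kcal/mol. The class's own record, 56 steps computed alike: a median move of -1.4 kcal/mol, eight of ten from -2.4 kcal/mol to -0.4 kcal/mol: this step lies at the lower edge of that span. With the median of the class added, the barrier at M06-2X/def2-TZVP met the one at ωB97M-V/def2-TZVP within 1.0 kcal/mol in eight of ten or more of the counted steps; the same sum and allowance serve for a next step computed alike. Taken as it is, this step's barrier at M06-2X/def2-TZVP misses the one at ωB97M-V/def2-TZVP by 2.4 kcal/mol; adding the median gives 84.1 kcal/mol and leaves 1.0 kcal/mol: within the allowance. This step is one of the 56 steps counted.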